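Student: How can one saddle point have several barriers?

Tutor: In `Clc1ccc([N:2]=[N+:8]=[N-:4])cc1.CN(C)C(=O)[C:3]#[N:5]>>CN(C)C(=O)[c:3]1[n:2](-c2ccc(Cl)cc2)[n:8][n:4][n:5]1`, the bonds to make are N2-C3 and N4-N5. As drawn, no bond breaks outright: N8-N4 and C3-N5 stay joined, and the computed order of each goes down along the path. As drawn, from left to right, this step is a 1,3-dipolar cycloaddition of an organic azide to a cyano group. Two questions stay open before any number means anything. Which kind of energy is quoted? From which zero is it counted?

We start here: what follows is electronic energy at ωB97M-V/def2-TZVP on geometries from B3LYP-D3(BJ)/def2-SVP in the gas phase, with each barrier counted from the separated molecules, wherever nothing else is named. On that footing the step carries a barrier that comes to 21.6 kcal/mol above the separated molecules, in electronic energy at ωB97M-V/def2-TZVP//B3LYP-D3(BJ)/def2-SVP in the gas phase.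

Now walk through the kinds of energy, one term at a time. Zero-point energy is the vibrational energy that a molecule keeps even in its lowest vibrational state. With that term included, the step carries a barrier that comes to 22.4 kcal/mol above the separated molecules, in electronic energy with zero-point energy at ωB97M-V/def2-TZVP//B3LYP-D3(BJ)/def2-SVP in the gas phase. The enthalpy comes next, and there the step has a barrier that comes to 22.0 kcal/mol above the separated molecules, in enthalpy at ωB97M-V/def2-TZVP//B3LYP-D3(BJ)/def2-SVP in the gas phase. Free energy is the next kind, and the calculation yields a barrier that comes to 35.6 kcal/mol above the separated molecules, in free energy (harmonic, 1 atm) at ωB97M-V/def2-TZVP//B3LYP-D3(BJ)/def2-SVP in the gas phase. Treating the low modes after Grimme brings a barrier that comes to 36.8 kcal/mol above the separated molecules, in free energy (low modes after Grimme, 1 atm) at ωB97M-V/def2-TZVP//B3LYP-D3(BJ)/def2-SVP in the gas phase. With the other standard state, the harmonic treatment shows a barrier that comes to 33.7 kcal/mol above the separated molecules, in free energy (harmonic, 1 M) at ωB97M-V/def2-TZVP//B3LYP-D3(BJ)/def2-SVP in the gas phase. The Grimme treatment at that standard state shows a barrier that comes to 34.9 kcal/mol above the separated molecules, in free energy (low modes after Grimme, 1 M) at ωB97M-V/def2-TZVP//B3LYP-D3(BJ)/def2-SVP in the gas phase.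

Every number so far starts from the separated molecules. The two partners also form a complex, and that minimum at the reactant end of the path is a starting point of its own. From it, the step carries a barrier that comes to 29.0 kcal/mol above the complex of the two partners, in electronic energy at ωB97M-V/def2-TZVP//B3LYP-D3(BJ)/def2-SVP in the gas phase. In enthalpy, the same minimum gives a barrier that comes to 28.1 kcal/mol above the complex of the two partners, in enthalpy at ωB97M-V/def2-TZVP//B3LYP-D3(BJ)/def2-SVP in the gas phase. In free energy, the count from the complex shows a barrier that comes to 31.1 kcal/mol above the complex of the two partners, in free energy (harmonic, 1 atm) at ωB97M-V/def2-TZVP//B3LYP-D3(BJ)/def2-SVP in the gas phase.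

The distance between the two zeros can be stated directly. Counted from the complex of the two partners the barrier in electronic energy at B3LYP-D3(BJ)/def2-SVP in the gas phase is 9.3 kcal/mol higher than counted from the separated molecules. The depth of the complex is no sharp number here: in a double-zeta basis close partners borrow each other's basis functions, and that lowers both the complex and the transition state by a few kcal/mol against the separated molecules.

Where does the step lead, once both new bonds stand? The path has a reaction energy that comes to -24.7 kcal/mol between the minima at the two ends of the path, in electronic energy at ωB97M-V/def2-TZVP//B3LYP-D3(BJ)/def2-SVP in the gas phase. Its two minima also show a reaction energy that comes to -21.2 kcal/mol between the minima at the two ends of the path, in electronic energy at B3LYP-D3(BJ)/def2-SVP in the gas phase.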